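`C=[C:4]1[CH-:1][C@@H:3](C)[N@@H+:8]1N`

What becomes of the bonds N8-C3 and C1-C3 in the step `C=[C:4]1[CH-:1][C@@H:3](C)[N@@H+:8]1N>>C=[C:4](/[CH:1]=[CH:3]\C)[NH:8]N`, and how high is its barrier?

The steps of one class all share one pattern of changing bonds between the same elements; in this step a carbon-nitrogen bond breaks and a carbon-carbon single bond becomes a double bond; the members are steps that start from one molecule, taken from a public data set and computed anew. Of a structure only the changing bonds, and which of them have an atom in common, decide on membership; 10 non-hydrogen atoms is the largest member's size.

The reactant is a net neutral molecule that carries two formal charges. Its core is a four-membered ring that runs from N8 to C3, on to C1 and C4, and back to N8. N8 carries the formal positive charge; beside its two ring bonds, to C3 and C4, it bears one hydrogen and an amino group, attached through a nitrogen-nitrogen bond. C1 carries the formal negative charge and one hydrogen, and it stands between C3 and C4. C3 is a stereocentre with one hydrogen and a methyl group. C4 bears a methylene group outside the ring, attached through a carbon-carbon double bond. N8-C3, the ring bond between the positive nitrogen and the carbon with the methyl group, breaks, and the ring opens. C1-C3, drawn single in the reactant, rises to a double bond. The product is an open-chain diene without formal charges. Its new double bond joins C1, which now bears one hydrogen and no charge, to C3, a stereocentre no longer. N8 is now a neutral nitrogen, bonded to C4, one hydrogen and the amino group.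

B3LYP-D3(BJ)/def2-SVP for energies, geometries and harmonic frequencies alike, an ideal gas at 298.15 K and 1 atm; in this class one molecule passes through the saddle point, and barriers count from the minimum at the reactant end of the path. To reach a free energy of activation the electronic barrier is corrected for zero-point energy, for thermal enthalpy and, through minus the temperature times its change, for entropy. This step has an electronic barrier of 11.3 kcal/mol; in free energy it stands at 10.8 kcal/mol: a correction of -0.5 kcal/mol. Among 74 steps of this class the correction runs from -1.6 kcal/mol to -0.5 kcal/mol in four cases of five, with -1.0 kcal/mol as its median; the step told here lies at the upper end of that range. To estimate a further step of this class, take 1.0 kcal/mol off its electronic barrier and expect to be within 0.6 kcal/mol, as for at least four in five counted steps. Here: 11.3 kcal/mol less 1.0 kcal/mol leaves 10.3 kcal/mol, against 10.8 kcal/mol computed: 0.5 kcal/mol apart, inside the margin.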